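`CC/[N:7]=[C:6](\C)[CH-:4][N+:8]#[C:1]c1cc(F)cc(F)c1`

Question: how high is the barrier of the step below, and how far does that number differ from level to level when the same structures are recomputed?

In the reactant, C1 carries an aryl ring with two fluorine atoms and is triple-bonded to N8, which bears the formal positive charge. N8 is bonded to C4, a carbon with one hydrogen and the formal negative charge. C4 is bonded to C6, which carries a methyl group and is double-bonded to N7, and N7 carries an ethyl group. The chain thus has the aryl-bearing carbon at one end and the ethyl-bearing nitrogen at the other. The reaction as drawn is `CC/[N:7]=[C:6](\C)[CH-:4][N+:8]#[C:1]c1cc(F)cc(F)c1>>CC[n:7]1[c:6](C)[cH:4][n:8][c:1]1-c1cc(F)cc(F)c1`. C1-N7 forms, and the two ends of the chain join. The product has a five-membered ring made of N7, C6, C4, N8 and C1, with the ethyl group on N7, the methyl group on C6 and the aryl ring on C1. C4-C6 gains double-bond character, while the C1-N8 triple bond and the C6-N7 double bond both drop in order as all five ring bonds become aromatic. The step drawn here, read from left to right, is a ring closure of a C-imidoyl nitrile ylide to an imidazole.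

What does this closure cost, and what energy does it give back? The saddle point and the minima on both sides were optimised at B3LYP-D3(BJ)/def2-SVP, and every other level is a single point on those geometries. The level is B3LYP-D3(BJ)/def2-SVP in the gas phase, the energies are given in electronic energy and a barrier is counted from the reactant at its lowest located minimum, unless something else is named. Closing C1-N7 costs a barrier of 1.6 kcal/mol at B3LYP-D3(BJ)/def2-SVP in the gas phase, in electronic energy, above the reactant at its lowest located minimum. The step as a whole carries a -61.1 kcal/mol reaction energy at B3LYP-D3(BJ)/def2-SVP in the gas phase, in electronic energy, between the reactant and the product, each at its lowest located minimum.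

Now the basis sets. How high is the barrier at B3LYP-D3(BJ)/6-31G(d)? On those geometries the closure has a barrier of 1.9 kcal/mol at B3LYP-D3(BJ)/6-31G(d)//B3LYP-D3(BJ)/def2-SVP in the gas phase, in electronic energy, above the reactant at its lowest located minimum. The step as a whole then carries a -61.2 kcal/mol reaction energy at B3LYP-D3(BJ)/6-31G(d)//B3LYP-D3(BJ)/def2-SVP in the gas phase, in electronic energy, between the reactant and the product, each at its lowest located minimum. From B3LYP-D3(BJ)/def2-SVP to B3LYP-D3(BJ)/6-31G(d)//B3LYP-D3(BJ)/def2-SVP the barrier, counted from the reactant at its lowest located minimum, moves by 0.3 kcal/mol: the two values count as about the same; both barriers are in electronic energy in the gas phase.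

The next basis set is that of B3LYP-D3(BJ)/def2-TZVP. Here the closure has a barrier of 1.7 kcal/mol at B3LYP-D3(BJ)/def2-TZVP//B3LYP-D3(BJ)/def2-SVP in the gas phase, in electronic energy, above the reactant at its lowest located minimum. The energy balance of the step comes to a -58.1 kcal/mol reaction energy at B3LYP-D3(BJ)/def2-TZVP//B3LYP-D3(BJ)/def2-SVP in the gas phase, in electronic energy, between the reactant and the product, each at its lowest located minimum. From B3LYP-D3(BJ)/def2-SVP to B3LYP-D3(BJ)/def2-TZVP//B3LYP-D3(BJ)/def2-SVP the barrier, counted from the reactant at its lowest located minimum, moves by 0.1 kcal/mol: the two values count as about the same; both barriers are in electronic energy in the gas phase.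

Now the functionals: what does PBE0-D3(BJ)/def2-TZVP give? Closing C1-N7 costs a barrier of 1.3 kcal/mol at PBE0-D3(BJ)/def2-TZVP//B3LYP-D3(BJ)/def2-SVP in the gas phase, in electronic energy, above the reactant at its lowest located minimum. The balance of the step stands at a -66.0 kcal/mol reaction energy at PBE0-D3(BJ)/def2-TZVP//B3LYP-D3(BJ)/def2-SVP in the gas phase, in electronic energy, between the reactant and the product, each at its lowest located minimum. From B3LYP-D3(BJ)/def2-SVP to PBE0-D3(BJ)/def2-TZVP//B3LYP-D3(BJ)/def2-SVP the barrier, counted from the reactant at its lowest located minimum, moves by 0.3 kcal/mol: the two values count as about the same; both barriers are in electronic energy in the gas phase.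

What remains is ωB97M-V/def2-TZVP. On the same geometries the closure has a barrier of 2.8 kcal/mol at ωB97M-V/def2-TZVP//B3LYP-D3(BJ)/def2-SVP in the gas phase, in electronic energy, above the reactant at its lowest located minimum. For the step as a whole there is a -67.3 kcal/mol reaction energy at ωB97M-V/def2-TZVP//B3LYP-D3(BJ)/def2-SVP in the gas phase, in electronic energy, between the reactant and the product, each at its lowest located minimum. From B3LYP-D3(BJ)/def2-SVP to ωB97M-V/def2-TZVP//B3LYP-D3(BJ)/def2-SVP the barrier, counted from the reactant at its lowest located minimum, rises by 1.2 kcal/mol; both barriers are in electronic energy in the gas phase.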